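On seeing `C[C:3](=[O:1])C[C:2]([NH2:9])=O` and `C[C:3]1([NH2:9])C[C:2](=O)[O:1]1`, the forecaster thought of a chain that would have to fold onto itself. In the drawn structures the amide nitrogen N9 sits on the amide carbon C2, and the ketone carbon C3 carries a methyl group and the oxygen O1. A methylene group joins C2 and C3. In the product N9 stands on C3, and O1 links C3 to C2 in a ring of four atoms as drawn. The labelled reaction is `C[C:3](C[C:2](=O)[NH2:9])=[O:1]>>C[C:3]1([NH2:9])C[C:2](=O)[O:1]1`. C3-N9 forms, C2-O1 forms and C2-N9 breaks.

The forecaster reasoned that N9 would have to pass between two carbons joined only through the methylene group. It pictured O1 and N9 both bridging C2 and C3 on the way, and it expected this cramped arrangement to be costly. The forecaster judged the amide carbon-nitrogen bond to be hard to break and the amino group to be a poor leaving group. The ketone carbon was thought to be only a moderate electrophile. The forecaster argued that the gas phase would give no help to any separation of charge. A very large barrier was therefore expected. The forecaster assumed that the exchange of an amide and a ketone for a small lactone ring should cost much energy, and it inferred that the transition state should be late. The breaking C2-N9 bond should then already be stretched a long way. The forming C3-N9 contact was expected to be slightly longer than the breaking one, because the forecaster thought that bond formation at the substituted ketone carbon would trail slightly.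

The geometry of the saddle point comes next, where the reacting atoms form a ring of four atoms. The migrating nitrogen is located by the calculation with a C3-N9 distance of 1.56 Å at the transition state, against a C3-N9 distance of 1.44 Å at the product end of the path. On this forming bond, the blind forecast of 2.05 Å for C3-N9 at the transition state is 0.49 Å longer than the calculated value. The bond that N9 gives up starts from a C2-N9 distance of 1.36 Å at the reactant end of the path, and the optimised saddle point has a C2-N9 distance of 1.83 Å at the transition state. The forecast of 1.95 Å for C2-N9 is 0.12 Å longer than the calculated value and counts as a hit. The ring closure by oxygen is described by a C2-O1 distance of 2.05 Å and a C2-O1 distance of 1.36 Å at the product end of the path.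

The next question is how far each bond has come; by bond order is meant the Wiberg bond order in the IAO basis, by charge the IAO charge, at B3LYP-D3(BJ)/def2-SVP. In these terms C3-N9 has made 77% of its change in bond order at the transition state, and C2-N9 has made 59% of its change in bond order. The forecast that C3-N9 would be longer than C2-N9 and would trail it at the transition state does not hold. For the oxygen, C2-O1 has made 30% of its change in bond order. As for the sequence, along the path C3-N9 changes before C2-O1, and along the path C2-O1 lags behind C2-N9. Along the path the bonds change in one stage. On average the three forming and breaking bonds stand at 55% of their change in bond order at the transition state. Position of the saddle point: the blind forecast that the transition state would be late does not hold: the transition state is central.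

The energies remain, and for them the level is ωB97M-V/def2-TZVP//B3LYP-D3(BJ)/def2-SVP in the gas phase and the energies are given in electronic energy, unless something else is named; a barrier is counted from the minimum at the reactant end of the path. The two ends of the path are separated by a reaction energy of 15.9 kcal/mol in electronic energy between the minima at the two ends of the path at ωB97M-V/def2-TZVP//B3LYP-D3(BJ)/def2-SVP in the gas phase. The climb to the saddle point comes out as a barrier of 71.9 kcal/mol in electronic energy above the minimum at the reactant end of the path at B3LYP-D3(BJ)/def2-SVP in the gas phase. A second functional yields a barrier of 71.3 kcal/mol in electronic energy above the minimum at the reactant end of the path at M06-2X/def2-TZVP//B3LYP-D3(BJ)/def2-SVP in the gas phase. The third value is a barrier of 69.3 kcal/mol in electronic energy above the minimum at the reactant end of the path at ωB97M-V/def2-TZVP//B3LYP-D3(BJ)/def2-SVP in the gas phase. For this height, the blind forecast of 58.0 kcal/mol for the barrier in electronic energy above the minimum at the reactant end of the path at ωB97M-V/def2-TZVP//B3LYP-D3(BJ)/def2-SVP in the gas phase lies 11.3 kcal/mol under the calculated value.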